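What could the forecaster see? The structures, the bonds that change, the level and the medium. What stayed hidden was every number of the calculation. I begin from the same place. The step as drawn: `N#Cc1cccc[c:8]1-[c:3]1[n:9][o:1][c:4](=O)[o:2]1>>N#Cc1cccc[c:8]1[N:9]=[C:3]=[O:2].O=[C:4]=[O:1]`. The step drawn here, read from left to right, is a loss of carbon dioxide from a dioxazolone to an isocyanate (the Lossen type).

I read the drawing. The five-membered ring holds C3, N9, O1, C4 and O2. C3 carries the aryl ring through C8. C4 carries a carbonyl oxygen outside the ring. A cyano group sits on the ring carbon next to C8. Four bonds are marked. C8-N9 forms. C8-C3, N9-O1 and C4-O2 break. So C4 and O1 leave as carbon dioxide with the carbonyl oxygen, and N9, C3 and O2 stay on the aryl ring as the isocyanate. I commit to that reading.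

Now the forecaster's reasoning. The forecaster reasoned that four bonds changing in one step should make the step demanding. The forecaster argued that carbon dioxide and the isocyanate would offer strong driving forces. The forecaster judged that the step would need heat and nothing extreme. The forecaster thought the ortho cyano group would make the aryl group a poorer migrating partner. It expected a barrier slightly above that of an unsubstituted phenyl. From all this the forecaster guessed one figure for the barrier.

The geometry came next. The forecaster reasoned that N9-O1 would have to stretch until N9 was electrophilic enough to pull the aryl group across. The forecaster pictured C8 bridging C3 and N9, with C8-N9 still long. The forecaster assumed that neither the breaking bonds nor the forming bond would dominate. It concluded that the transition state would be central.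

I turn to the calculation. The optimised saddle point carries a single imaginary frequency of 406i cm-1. What moves in that mode? Of the stretching of the four forming and breaking bonds in the imaginary mode, N9-O1 makes up 44%. Of the stretching of the four forming and breaking bonds in the imaginary mode, C8-C3 makes up 1%.

I stay with N9-O1. The ring starts out with an N9-O1 distance of 1.40 Å at the reactant end of the path. The saddle point has an N9-O1 distance of 1.90 Å at the transition state. The forecast of 1.85 Å for N9-O1 came out 0.05 Å too short, which counts as a hit.

Next I take the new bond. Its end point comes with a C8-N9 distance of 1.38 Å at the product end of the path. The saddle point has a C8-N9 distance of 2.15 Å at the transition state. The forecast of 2.05 Å for C8-N9 came out 0.10 Å too short, which counts as a hit.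

Two bonds remain to look at. The reactant holds a C8-C3 distance of 1.46 Å at the reactant end of the path and a C4-O2 distance of 1.39 Å. The saddle point holds a C8-C3 distance of 1.53 Å at the transition state and a C4-O2 distance of 2.18 Å.

Lengths alone leave open how far each bond has travelled. I want bond orders. By bond order is meant the Wiberg bond order in the IAO basis, by charge the IAO charge, at B3LYP-D3(BJ)/def2-SVP. At the saddle point I note a bond order of 0.37 for N9-O1 at the transition state and a bond order of 0.18 for C4-O2. Beside them stand a bond order of 0.16 for C8-N9 and a bond order of 0.84 for C8-C3.

Now the distance covered. For the new bond, C8-N9 has covered 14% of the way to its product bond order. For the old bond of the aryl carbon, C8-C3 has covered 21% of the way to its product bond order. In the ring, N9-O1 has covered 63% of the way to its product bond order. The other ring bond gives the fourth figure: C4-O2 has covered 82% of the way to its product bond order. So breaking runs ahead of forming, against the forecaster's guess that neither would dominate. I collect the four: the four forming and breaking bonds have made 45% of their change in bond order on average. One more figure belongs here, and the step has a synchronicity of 0.59 at the transition state. The blind forecast that the transition state would be central holds: the transition state is central.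

What of the sequence? Along the path C8-N9 lags behind N9-O1. Along the path C8-C3 lags behind C4-O2.

Energies remain. Energies are given in electronic energy at ωB97M-V/def2-TZVP//B3LYP-D3(BJ)/def2-SVP in the gas phase and a barrier is counted from the reactant at its lowest located minimum, unless something else is named. The step from the ring to the two products comes with a reaction energy of -43.2 kcal/mol in electronic energy between the separate, relaxed molecules of the two sides at ωB97M-V/def2-TZVP//B3LYP-D3(BJ)/def2-SVP in the gas phase.

How high is the climb? Level after level on the same structures (the saddle point and the minima on both sides, from B3LYP-D3(BJ)/def2-SVP), the barrier in electronic energy above the reactant at its lowest located minimum in the gas phase reads 40.4 kcal/mol at B3LYP-D3(BJ)/def2-SVP, 35.6 kcal/mol at B3LYP-D3(BJ)/def2-TZVP, 44.8 kcal/mol at M06-2X/6-311+G(d,p), 43.1 kcal/mol at ωB97X-D/def2-TZVP and 42.4 kcal/mol at ωB97M-V/def2-TZVP. The blind forecast of 35.0 kcal/mol for the barrier in electronic energy above the reactant at its lowest located minimum at ωB97M-V/def2-TZVP//B3LYP-D3(BJ)/def2-SVP in the gas phase came out 7.4 kcal/mol too low.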